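`O=[C:8]1[CH2:5][C@@:9](C2CCCC2)(C(F)(F)F)[O:3]1`

What happens to this four-membered lactone along its reaction path, and how high is the climb?

Let us take it slowly and start with what the drawing tells you. C9 carries a cyclopentyl group and a trifluoromethyl group, and it is bonded to the ring oxygen O3 and to the methylene carbon C5. C8 is the carbonyl carbon: it bears the exocyclic oxygen and joins C5 to O3. Two hydrogens sit on C5 besides its ring bonds. The ring holds four atoms. With that in front of you, here is the step: `O=[C:8]1[CH2:5][C@@:9](C2CCCC2)(C(F)(F)F)[O:3]1>>O=[C:8]=[CH2:5].FC(F)(F)[C:9](C1CCCC1)=[O:3]`.

The step drawn here, read from left to right, is a [2+2] cycloreversion of a beta-lactone to a ketene and a carbonyl compound.

Now compare the two sides atom by atom. C5 stays bonded to C8, and with the exocyclic oxygen these two make up the ketene. C9 keeps O3, the cyclopentyl group and the trifluoromethyl group, and these make up the carbonyl compound. So C5-C9 breaks and O3-C8 breaks, while C5-C8 rises to a double bond and C9-O3 rises to a double bond. Keep your eye on four atoms: C5, C8, C9 and O3.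

Before any number, think through what one would expect from these structures alone. The forecaster reasoned that breaking two opposite ring bonds in strict synchrony would be electronically unfavourable. It expected one bond to be largely gone before the other stretched appreciably. The forecaster judged the plain carbon-carbon single bond C5-C9 to be the weakest link in the ring. It expected C5-C9 to change before O3-C8. The forecaster reasoned that O3 would then begin to donate into a developing empty orbital at C9. The forecaster thought the carbon-oxygen bond of the ketone would start to form at once. It pictured the remaining O3-C8 bond holding a fragment with enolate-like character. O3-C8 was thought to break in a second phase, and the path should then run in two stages. The forecaster thought C8 would have become nearly linear by that phase. The forecaster reasoned that the trifluoromethyl group would weaken cationic stabilisation at C9 and would push the barrier up. The forecaster argued that the step would be strongly endothermic, and it concluded that the transition state should lie late. Write those points down at the side of your page.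

Now for the calculation, and two conventions for everything that comes next. For the energies, barriers are counted from the minimum at the reactant end of the path; unless something else is named they are given in electronic energy, in the gas phase, at B3LYP-D3(BJ)/def2-SVP. For the bonds, bond orders are Wiberg bond orders in the IAO basis and charges are IAO charges.

Stay with the two ring bonds that must break, and note the energy beside them. 4% into the stretch of the path in which the bonds change, the electronic energy at B3LYP-D3(BJ)/def2-SVP in the gas phase stands at 13.6 kcal/mol above the minimum at the reactant end of the path; C5-C9 is 1.61 Å long (bond order 0.94), O3-C8 is 1.47 Å long (0.91).

Next, ask how the two breaking bonds share out the journey. Do they go together or in turn? A fair measure is where each one passes the middle of its change. C5-C9 reaches half of its change at 52% of the stretch of the path in which the bonds change, and O3-C8 reaches half of its change at 43% of that stretch. The blind forecast that C5-C9 would change before O3-C8 along the path has the numbers leaning against it: they put O3-C8 ahead, though not by enough on every measure for a firm call. As for the shape of the path, the forecast that the path would run in two stages does not hold: along the path the bonds change in one stage.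

Where does the top of the climb lie on that stretch? The transition state comes at 58% of the stretch of the path in which the bonds change. On the position of that saddle point: the blind forecast that the transition state would be late holds: judged by how far the bond changes have come, the transition state is late.

How high is that top? The calculation gives a barrier in electronic energy above the minimum at the reactant end of the path at B3LYP-D3(BJ)/def2-SVP in the gas phase that comes to 54.3 kcal/mol. Beside it stands a barrier in electronic energy above the minimum at the reactant end of the path at ωB97M-V/def2-TZVP//B3LYP-D3(BJ)/def2-SVP in the gas phase that comes to 57.8 kcal/mol. The blind forecast of 45.0 kcal/mol for the barrier in electronic energy above the minimum at the reactant end of the path at B3LYP-D3(BJ)/def2-SVP in the gas phase was 9.3 kcal/mol too low.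

Now go past the top and look once more at the same two ring bonds. 73% into the stretch of the path in which the bonds change, the electronic energy at B3LYP-D3(BJ)/def2-SVP in the gas phase stands at 50.6 kcal/mol above the minimum at the reactant end of the path; C5-C9 is 2.25 Å long (bond order 0.20), O3-C8 is 2.13 Å long (0.14). The point at 73% of that stretch is not the path's end: its energy stands 22.1 kcal/mol above the minimum at the product end of the path. The drawn step carries a reaction energy in electronic energy between the minima at the two ends of the path at B3LYP-D3(BJ)/def2-SVP in the gas phase that comes to 28.5 kcal/mol.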